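`C[n:8]1[n:5][n:4][c:2](-c2ccc(-c3ccccc3Cl)o2)[n:9]1`

A: Start with the left-hand structure, a five-membered ring of four nitrogens and one carbon. A methyl group sits on N8. C2 carries a furan ring through the furan carbon next to the ring oxygen, and the other carbon next to that oxygen bears a phenyl ring with a chlorine beside its point of attachment.

B: So the two substituents stand on N8 and C2, with N9 between them. What lies on the other side of the ring?

A: N5 and N4, with N5 joined to N8 and N4 joined to C2. Neither of those two nitrogens carries a group.

B: Write the step down.

A: As drawn, it runs `C[n:8]1[n:5][n:4][c:2](-c2ccc(-c3ccccc3Cl)o2)[n:9]1>>C[N-:8][N+:9]#[C:2]c1ccc(-c2ccccc2Cl)o1.[N:5]#[N:4]`. The step drawn here, read from left to right, is a loss of dinitrogen from a 2,5-disubstituted tetrazole to a nitrile imine.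

B: Which bonds does the drawing change?

A: Two bonds break, C2-N4 and N8-N5. The unsubstituted pair N5 and N4 leaves as one molecule with a triple bond between them. The other fragment keeps the open chain of C2, N9 and N8: the furan ring on C2, the methyl group on N8, a triple bond drawn in C2-N9, a plus charge on N9 and a minus charge on N8.

B: On what footing do we speak?

A: The level is B3LYP-D3(BJ)/def2-SVP in the gas phase and the energies are given in electronic energy, unless something else is named; a barrier is counted from the minimum at the reactant end of the path. The bond orders are of Wiberg's kind, in the IAO basis.

B: Two bonds have to go, and both belong to the same ring. Where does the transition state lie on the way?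

A: The transition state lies at 54% of the stretch of the path in which the bonds change. The path runs in one stage.

B: How far have the bond changes come at that transition state?

A: Judged by how far the bond changes have come at the transition state, 67% on average (under 40% early, over 60% late), the transition state is late; the per cent of the stretch says where it lies on the way, which is another measure.

B: What do C2-N4 and N8-N5 look like on the way up to it?

A: At 51% of the stretch of the path in which the bonds change the electronic energy at B3LYP-D3(BJ)/def2-SVP in the gas phase is 43.5 kcal/mol above the minimum at the reactant end of the path, with C2-N4 at 1.76 Å (bond order 0.59), N8-N5 at 2.08 Å (0.40).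

B: How high is the saddle over the tetrazole?

A: The climb comes out as a 43.7 kcal/mol barrier in electronic energy above the minimum at the reactant end of the path at B3LYP-D3(BJ)/def2-SVP in the gas phase. Beside it stands a 51.6 kcal/mol barrier in electronic energy above the minimum at the reactant end of the path at ωB97M-V/def2-TZVP//B3LYP-D3(BJ)/def2-SVP in the gas phase.

B: Which distances do C2-N4 and N8-N5 reach on the far side of the saddle?

A: At 99% of the stretch of the path in which the bonds change the electronic energy at B3LYP-D3(BJ)/def2-SVP in the gas phase is 30.2 kcal/mol above the minimum at the reactant end of the path, with C2-N4 at 2.41 Å (bond order 0.08), N8-N5 at 2.55 Å (0.07). The point at 99% of that stretch is not the path's end: its energy stands 8.4 kcal/mol above the minimum at the product end of the path. The step as a whole comes to a 21.8 kcal/mol reaction energy in electronic energy between the minima at the two ends of the path at B3LYP-D3(BJ)/def2-SVP in the gas phase.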